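Here are two drawings for you to keep in view today: `Oc1[nH][cH:11][c:1]([NH2:10])[cH:9]1>>O[C+]1N[C@H:11]([NH2:10])[C-:1]=[CH:9]1` and `CO[c:2]1[nH]cn[cH:7]1>>CO[C@@H:2]1NC=[N+]=[C-:7]1`. Each shows one ring molecule on the left and one ring molecule on the right. In each, a group leaves one ring carbon and lands on the carbon next door.

Take the first reaction. What goes in? A pyrrole: a ring of five atoms, four carbons and one nitrogen, and the nitrogen bears a hydrogen. One carbon next to that nitrogen carries a hydroxy group. On the other side of the nitrogen stands C11, which carries a hydrogen. C11 is joined to C1, the carbon that bears the amino group, whose nitrogen is N10. C9, again with one hydrogen, links C1 to the hydroxy-bearing carbon and completes the ring. Now read across the arrow. N10-C1 breaks and N10-C11 forms: the amino group, with both of its hydrogens still on it, has moved over by one position. At the saddle point N10, C1 and C11 form a ring of three atoms, and C9 stands outside it. Within the pyrrole ring, C1-C11 drops to a single bond and C1-C9 rises to a double bond. What is there at the end? C11 now holds four single bonds, to the ring nitrogen, to C1, to its hydrogen and to N10, and it is drawn as a stereocentre. C1 keeps its two ring neighbours alone and is drawn with a formal negative charge. The carbon with the hydroxy group is drawn with a formal positive charge. Every hydrogen stays on the atom where it began.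

The level is ωB97M-V/def2-TZVP on geometries from B3LYP-D3(BJ)/def2-SVP in the gas phase throughout; each barrier is counted from the minimum at the reactant end of the path. Zero-point and thermal terms come from a frequency calculation at B3LYP-D3(BJ)/def2-SVP, at 298.15 K. From electronic energy to free energy, the first reaction's barrier in kcal/mol reads 80.3 (electronic energy), 78.9 (zero-point energy added), 78.3 (enthalpy), 79.5 (free energy, harmonic, 1 atm), 79.5 (free energy, low modes after Grimme, 1 M).

Turn to the second reaction. Your starting molecule is an imidazole, again a ring of five atoms, with three carbons and two nitrogens. One nitrogen bears a hydrogen, the other bears none. C2 is the carbon next to the hydrogen-bearing nitrogen, and it carries a methoxy group. C7 is joined to C2 on one side and to the bare nitrogen on the other, and it holds the hydrogen H7. The third carbon, with a hydrogen of its own, is bonded to both nitrogens and bears no label. Across the arrow C7-H7 breaks and C2-H7 forms, and C2-C7 drops to a single bond. C2, C7 and H7 are the reacting atoms, and at the saddle point they form a ring of three atoms. In the product C2 holds four single bonds: to the methoxy oxygen, to the hydrogen-bearing nitrogen, to C7 and to the former H7. It too is drawn as a stereocentre. C7 has given up its hydrogen and is drawn with a formal negative charge. The nitrogen beside it is drawn with a formal positive charge and with a double bond on either side, one to C7 and one to the unlabelled carbon. The methoxy group and the hydrogen on nitrogen are the same on both sides of the arrow.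

For the second reaction, in kcal/mol: 77.8 in electronic energy, 74.2 with zero-point energy, 74.2 as an enthalpy, 74.2 as a free energy (harmonic, 1 atm), 74.2 as a free energy (low modes after Grimme, 1 M). Moving the standard state from 1 atm to 1 M leaves both free-energy barriers as they are: in each reaction one species goes in and one saddle point comes out. The low modes' treatment after Grimme moves the first reaction's barrier by 0.0 and the second's by 0.0 kcal/mol in the last step, apart from the standard state.

Now set them side by side: one or more of the bonds that form or break in the second reaction end at a hydrogen atom, in the first reaction none does; both start from one molecule and end as one. Read the likenesses off the drawings. Both molecules are rings of five atoms with a nitrogen that bears a hydrogen and an oxygen substituent on the carbon next to it. In both, a group hops from one ring carbon to the adjacent one. The carbon it leaves is drawn with a formal negative charge, the carbon it reaches ends with four single bonds, and a formal positive charge appears elsewhere in the ring. Then the unlikenesses. The traveller is a whole amino group in one case and a single hydrogen atom in the other. The pyrrole has one ring nitrogen and the imidazole two. The oxygen carries a hydrogen in the pyrrole and a methyl group in the imidazole. The positive charge is drawn on carbon in the pyrrole product and on nitrogen in the imidazole product. In the pyrrole the amino group arrives at a carbon across the ring nitrogen from the oxygen-bearing one. In the imidazole the hydrogen arrives at the very carbon with the oxygen substituent.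

For the amino group that walks from one ring carbon to its neighbour, the first reaction's zero-point step, -1.4 kcal/mol, lies between the first and the last tenth of the 665 reactions from one molecule with no hydrogen among the atoms whose bonds form or break, whose changing bonds close a ring of three: median -1.8, first and last tenth -2.6 and -1.0 kcal/mol. Where a hydrogen walks between two ring carbons, -3.6 kcal/mol is the second reaction's zero-point step; the 830 reactions from one molecule, where a hydrogen goes from carbon to carbon, have a median of -3.7, with the first tenth at -5.2 and the last at -2.7 kcal/mol: it lies between the two tenths. Put the two migrations next to each other: adding zero-point energy moves the second reaction's barrier by -3.6 and the first reaction's by -1.4 kcal/mol: the second reaction's step is the lower by 2.2 kcal/mol. Count the bonds to hydrogen off each starting drawing, and you reach six both times; the first reaction has six modes above 2,500 cm-1 in the reactant and six at the saddle point; the second has six and five; in both the first count equals the number of bonds to hydrogen atoms. In the second reaction C7-H7 breaks and C2-H7 forms, and the calculation finds that the modes above 2,500 cm-1 move the first reaction's barrier by -0.5 and the second's by -4.8 kcal/mol: the second reaction's part is the lower by 4.3 kcal/mol; all other modes together move the first's by -0.9 and the second's by +1.2 kcal/mol. Place your pair among many computed ones: as in 79 of 100 pairs of this kind, the reaction with a hydrogen among the atoms whose bonds form or break has the lower zero-point step. The modes above 2,500 cm-1 are the stretches of the bonds to hydrogen; in the second reaction the hydrogen whose bond breaks has no such stretch at the saddle point, and that stretch's zero-point energy comes off the barrier. With the amino shift beside the hydrogen shift, the first reaction's barrier is the higher in both: by 2.5 kcal/mol in electronic energy and by 5.3 kcal/mol in free energy (low modes after Grimme, 1 M), a gap wider by 2.8 kcal/mol.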